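`O=c1o[cH:2][cH:6][cH:5][c:3]1F.c1coc([C:9]#[CH:8])c1`

What does exchanging the fluoro group on C3 for a trifluoromethyl group do to the barrier and the transition state of this cycloaddition with the furyl alkyne? The fluoro member is drawn as `O=c1o[cH:2][cH:6][cH:5][c:3]1F.c1coc([C:9]#[CH:8])c1>>O=C1O[C@H:2]2[CH:6]=[CH:5][C@:3]1(F)[CH:8]=[C:9]2c1ccco1`. The trifluoromethyl member starts from `O=c1o[cH:2][cH:6][cH:5][c:3]1C(F)(F)F`, with the same alkyne as partner. The varied group sits on C3, an atom that gains a bond. C3 stands next to the carbonyl carbon, and C2 carries hydrogen and stands next to the ring oxygen. In the alkyne, C8 is the terminal carbon and C9 carries the furyl ring. Two bonds form: C3-C8 and C2-C9.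

From the structures one would expect the furyl ring to donate into the triple bond and make C8 the nucleophilic end. The alkyne should then feed electrons into the low-lying empty orbital of the lactone ring, and whatever lowered that orbital should lower the barrier. The forecaster reasoned that the trifluoromethyl group would pull that orbital down strongly and make C3 more electrophilic. Fluorine should withdraw as well, but its lone pairs should give back into the ring and cancel part of that effect. The forecaster judged that the size of the trifluoromethyl group at C3 would count for less than this electronic pull. The forecaster concluded that the trifluoromethyl member would have the lower barrier and guessed the size of the gap.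

Unless something else is named, an energy here is an electronic energy at ωB97M-V/def2-TZVP on geometries from B3LYP-D3(BJ)/def2-SVP in the gas phase, and a barrier is counted from the separated molecules. The blind forecast that the trifluoromethyl member would have the lower barrier does not hold: the barrier in electronic energy above the separated molecules at ωB97M-V/def2-TZVP//B3LYP-D3(BJ)/def2-SVP in the gas phase for the fluoro member, 19.6 kcal/mol, is lower than that for the trifluoromethyl member, 20.8 kcal/mol. As for the size of the gap, the blind forecast of 2.0 kcal/mol for the gap by which the trifluoromethyl member would lie below the other, both barriers taken in electronic energy above the separated molecules at ωB97M-V/def2-TZVP//B3LYP-D3(BJ)/def2-SVP in the gas phase, came out 3.2 kcal/mol too large. Set side by side, the barrier in electronic energy above the separated molecules at ωB97M-V/def2-TZVP//B3LYP-D3(BJ)/def2-SVP in the gas phase of the fluoro member lies 1.2 kcal/mol below that of the trifluoromethyl member.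

The transition states come next, and the bond orders are of Wiberg's kind, in the IAO basis, at B3LYP-D3(BJ)/def2-SVP. The bond at the changed carbon is C3-C8: C3-C8 at the transition state of the fluoro member, 2.18 Å, is shorter than that bond at the transition state of the trifluoromethyl member, 2.23 Å. At the other end of the ring stands C2-C9: C2-C9 at the transition state of the trifluoromethyl member, 2.22 Å, is shorter than that bond at the transition state of the fluoro member, 2.26 Å. Within each member, C3-C8 at the transition state of the fluoro member, 2.18 Å, is shorter than C2-C9, 2.26 Å, while C3-C8 at the transition state of the trifluoromethyl member, 2.23 Å, and C2-C9, 2.22 Å, are about the same. By progress in bond order, C3-C8 and C2-C9 are about equally far along at the transition state of the fluoro member, and C2-C9 and C3-C8 are about equally far along at the transition state of the trifluoromethyl member. The two members are about the same in the mean share of their change in bond order that the two forming bonds have made and the synchronicity, all at the transition state. On the position along the path, the transition state is early in both members.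

The step ends at the bicyclic product, in the fluoro member `O=C1O[C@H]2C=C[C@]1(F)C=C2c1ccco1`. For the two products, the reaction energy in electronic energy between the separate, relaxed molecules of the two sides at ωB97M-V/def2-TZVP//B3LYP-D3(BJ)/def2-SVP in the gas phase for the fluoro member, -43.2 kcal/mol, is lower than that for the trifluoromethyl member, -42.1 kcal/mol. Finally, the barrier in electronic energy above the separated molecules at B3LYP-D3(BJ)/def2-SVP in the gas phase for the trifluoromethyl member, 15.9 kcal/mol, and that for the fluoro member, 15.1 kcal/mol, are about the same.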